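Student: Here is the step, `[CH:5]#[N+:4][CH2-:6].CC(C)(C)OC[C:2]#[CH:7]>>CC(C)(C)OC[C:2]1=[CH:7][CH2:6][N:4]=[CH:5]1`. What happens on the way from left to right, and how high is the barrier?

Tutor: Two bonds have to be made, C5-C2 and C6-C7, and the drawing shows none that breaks. Start with the left-hand molecule, which is a chain of three heavy atoms. C5 is a carbon with one hydrogen, joined by a triple bond to N4. N4 bears a formal positive charge. On its other side stands C6, a methylene end with a formal negative charge. Now the right-hand molecule. C2 and C7 are the two carbons of the triple bond. C7 carries one hydrogen, and C2 carries the side chain, a methylene group joined through oxygen to a tert-butyl group. That side chain appears unchanged on the right of the arrow.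

Each new bond links one end of the ylide to one end of the alkyne: C5 goes to C2, and C6 goes to C7. The ylide brings in C5, N4 and C6, and the alkyne brings in C2 and C7. The product as drawn has a five-membered ring. Walking round it, one meets C2, C7, C6, N4, C5 and then C2 again. C2-C7 and N4-C5 are each drawn triple on the left and double on the right, and the formal charges on N4 and C6 are absent from the product as drawn.

As drawn, from left to right, this step is a 1,3-dipolar cycloaddition of a nitrile ylide to an alkyne.

To follow the path, we need two conventions. Energies are given in electronic energy at B3LYP-D3(BJ)/def2-SVP in the gas phase, unless something else is named, and a barrier is counted from the complex of the two partners. By bond order is meant the Wiberg bond order in the IAO basis, by charge the IAO charge.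

Look at the two pairs of atoms that have to join, C5 with C2 and C6 with C7. At 1% of the stretch of the path in which the bonds change the electronic energy at B3LYP-D3(BJ)/def2-SVP in the gas phase is 6.9 kcal/mol above the complex of the two partners, with C5-C2 at 2.76 Å (bond order 0.06), C6-C7 at 2.73 Å (0.06).

Where does the transition state lie? The transition state lies at 27% of the stretch of the path in which the bonds change. At that saddle point the calculation finds a 10.8 kcal/mol barrier in electronic energy above the complex of the two partners at B3LYP-D3(BJ)/def2-SVP in the gas phase. Beside it stands an 11.8 kcal/mol barrier in electronic energy above the complex of the two partners at ωB97M-V/def2-TZVP//B3LYP-D3(BJ)/def2-SVP in the gas phase.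

How far have the two forming bonds come there? The two forming bonds have made 20% of their change in bond order at the transition state, on average: by that measure (under 40% early, over 60% late) it is early; where it lies on the way, in per cent of the stretch, is another measure. The path has a single stage.

Now look at C5-C2 and C6-C7 again. At 97% of the stretch of the path in which the bonds change the electronic energy at B3LYP-D3(BJ)/def2-SVP in the gas phase is 70.5 kcal/mol below the complex of the two partners, with C5-C2 at 1.63 Å (bond order 0.99), C6-C7 at 1.60 Å (0.99). At 97% of that stretch the path is not yet at its end: the energy there lies 17.4 kcal/mol above the minimum at the product end of the path. The step has a reaction energy in electronic energy between the minima at the two ends of the path at B3LYP-D3(BJ)/def2-SVP in the gas phase that comes to -87.9 kcal/mol.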